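How high is the barrier of the step `N#Cc1ccc([CH:3]=[CH2:7])cc1.FC(F)(F)[C:9](=[O:1])[O:6][OH:10]>>N#Cc1ccc([C@H:3]2[CH2:7][O:10]2)cc1.FC(F)(F)[C:9]([OH:1])=[O:6]` at each of five levels of theory?

To reach the right-hand side, three bonds have to form, C7-O10, C3-O10 and H10-O1, and two have to break, O10-H10 and O10-O6. O10 ends up joined to both C3 and C7, so a three-membered ring closes, and H10 ends up on O1. C7-C3 drops to a single bond. C9-O1 drops to a single bond, and O6-C9 rises to a double bond. The step drawn here, read from left to right, is an epoxidation of an alkene by a peracid (the Prilezhaev reaction).

The saddle point and the minima on both sides were optimised at B3LYP-D3(BJ)/def2-SVP, and every other level is a single point on those geometries. What does each single point do to the barrier, and what barrier stands at each level? What reaction energy goes with each?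

Energies are given in electronic energy at B3LYP-D3(BJ)/def2-SVP in the gas phase, unless something else is named, and a barrier is counted from the separated molecules. Take the shifts in turn, beginning with the first single point: in electronic energy in the gas phase, the change from B3LYP-D3(BJ)/def2-SVP to PBE0-D3(BJ)/def2-SVP//B3LYP-D3(BJ)/def2-SVP raises the barrier, counted from the separated molecules, by 4.0 kcal/mol. The second single point keeps that method and takes another basis set: in electronic energy in the gas phase, the change from B3LYP-D3(BJ)/def2-SVP to PBE0-D3(BJ)/def2-TZVP//B3LYP-D3(BJ)/def2-SVP raises the barrier, counted from the separated molecules, by 4.5 kcal/mol. A different method comes third: in electronic energy in the gas phase, the change from B3LYP-D3(BJ)/def2-SVP to M06-2X/6-31G(d)//B3LYP-D3(BJ)/def2-SVP raises the barrier, counted from the separated molecules, by 12.8 kcal/mol. The fourth single point closes the series: in electronic energy in the gas phase, the change from B3LYP-D3(BJ)/def2-SVP to ωB97X-D/def2-TZVP//B3LYP-D3(BJ)/def2-SVP raises the barrier, counted from the separated molecules, by 10.9 kcal/mol.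

Now the barriers themselves, in the same order of levels. The level of the optimisation yields an 8.1 kcal/mol barrier at B3LYP-D3(BJ)/def2-SVP in the gas phase, in electronic energy, above the separated molecules. For the first single point, the calculation gives a 12.1 kcal/mol barrier at PBE0-D3(BJ)/def2-SVP//B3LYP-D3(BJ)/def2-SVP in the gas phase, in electronic energy, above the separated molecules. The second single point returns a 12.6 kcal/mol barrier at PBE0-D3(BJ)/def2-TZVP//B3LYP-D3(BJ)/def2-SVP in the gas phase, in electronic energy, above the separated molecules. The third comes out with a 20.9 kcal/mol barrier at M06-2X/6-31G(d)//B3LYP-D3(BJ)/def2-SVP in the gas phase, in electronic energy, above the separated molecules. The fourth stands at a 19.0 kcal/mol barrier at ωB97X-D/def2-TZVP//B3LYP-D3(BJ)/def2-SVP in the gas phase, in electronic energy, above the separated molecules.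

The reaction energies come in that order too. The level of the optimisation yields a reaction energy of -49.4 kcal/mol at B3LYP-D3(BJ)/def2-SVP in the gas phase, in electronic energy, between the separate, relaxed molecules of the two sides. The first single point returns a reaction energy of -55.2 kcal/mol at PBE0-D3(BJ)/def2-SVP//B3LYP-D3(BJ)/def2-SVP in the gas phase, in electronic energy, between the separate, relaxed molecules of the two sides. The second comes out with a reaction energy of -52.3 kcal/mol at PBE0-D3(BJ)/def2-TZVP//B3LYP-D3(BJ)/def2-SVP in the gas phase, in electronic energy, between the separate, relaxed molecules of the two sides. The third stands at a reaction energy of -56.2 kcal/mol at M06-2X/6-31G(d)//B3LYP-D3(BJ)/def2-SVP in the gas phase, in electronic energy, between the separate, relaxed molecules of the two sides. The fourth, closing the series, yields a reaction energy of -52.9 kcal/mol at ωB97X-D/def2-TZVP//B3LYP-D3(BJ)/def2-SVP in the gas phase, in electronic energy, between the separate, relaxed molecules of the two sides.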